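`FC(F)(F)[C:6]#[N+:9][O-:4].O=S(=O)(c1ccc(Cl)cc1)[C:7]#[N:3]`

The ring of five reacting atoms at the saddle point, running C6, N9, O4, C7, N3 and back to C6, is where the bonds of this step change, in the reaction `FC(F)(F)[C:6]#[N+:9][O-:4].O=S(=O)(c1ccc(Cl)cc1)[C:7]#[N:3]>>O=S(=O)(c1ccc(Cl)cc1)[c:7]1[o:4][n:9][c:6](C(F)(F)F)[n:3]1`. As drawn, from left to right, this step is a 1,3-dipolar cycloaddition of a nitrile oxide to a nitrile.

One partner is the nitrile oxide `FC(F)(F)[C:6]#[N+:9][O-:4]`. Its chain of three reacting atoms is linear as drawn: C6 is joined by a triple bond to N9, which carries a formal positive charge, and N9 is joined by a single bond to O4, which carries a formal negative charge. C6 also bears the trifluoromethyl group, so the three fluorine atoms stand one carbon away from the reacting centre.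

The other partner is the sulfonyl cyanide `O=S(=O)(c1ccc(Cl)cc1)[C:7]#[N:3]`. Its cyano group holds C7 and N3 in a triple bond, with N3 at the open end. C7 is bonded directly to the sulfonyl sulfur, which carries two oxygen atoms and a chlorophenyl ring. That six-membered ring has its chlorine para to the sulfur, remote from the reacting atoms.

Two new bonds must form to join the partners. C6-N3 forms between the carbon of the nitrile oxide and the nitrogen of the cyano group. O4-C7 forms between the oxygen of the nitrile oxide and the cyano carbon. The two ends of the chain of three atoms thus add across the two ends of the cyano group. No bond breaks as drawn, and no atom or group leaves. C6-N9 goes from a triple bond to a double bond, and N3-C7 does the same. N9-O4 is drawn as a single bond on both sides, while the formal charges on N9 and O4 are gone in the neutral product.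

The product is `O=S(=O)(c1ccc(Cl)cc1)[c:7]1[o:4][n:9][c:6](C(F)(F)F)[n:3]1`, whose ring runs C7, O4, N9, C6, N3. In that ring C7 stands between O4 and N3 and keeps the sulfonyl group, and C6 stands between N9 and N3 and keeps the trifluoromethyl group.

A bond's progress is the share made of its change in Wiberg bond order from end to end of the path; the energies, electronic, in the gas phase, at B3LYP-D3(BJ)/def2-SVP, count from the complex of the two partners. 14.8 kcal/mol up to the saddle point, -52.6 kcal/mol from end to end of the path. The saddle point has C6-N3 at 2.02 Å (bond order 0.32) and O4-C7 at 2.30 Å (bond order 0.20). The 59 steps of its class, computed alike, have a median of 21% for how far the two forming bonds have come at the saddle point, and eight of ten lie between 19% and 23%; here it is 21% on the mean: this step lies inside that span. Of these steps the half with a reaction energy of -52.5 kcal/mol or under has its saddle points at a median of 20%, the other half at 22%: in this class the bonds have come less far at the saddle points of the more downhill steps; this step is of the more downhill half. Three classes computed alike, in the order of their median reaction energies, each with that median and with the median of how far the bonds have come at its saddle points: this step's class, 59 steps: -52.5 kcal/mol, 21%; a 1,3-dipolar cycloaddition of a nitrile sulfide to an alkene, 701 steps: -34.9 kcal/mol, 27%; a five-centre loss of nitrous acid from a nitroalkane, 37 steps: +18.9 kcal/mol, 61%. Eight of ten or more of the steps of this step's class keep within 2 points of its median; allow for as much on a next step of the class; less far the more downhill that next step is. At the more reliable ωB97M-V/def2-TZVP the median reaction energy for the 1,3-dipolar cycloaddition of a nitrile sulfide to an alkene would be about -45 kcal/mol in place of -34.9 kcal/mol.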